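`COC[CH2:8][OH:3].C1C[C:9](=[O:4])C1>>COC[CH:8]=[O:3].C1C[CH:9]([OH:4])C1`

`COC(OC)[CH2:8][OH:3].C1C[C:9](=[O:4])C1>>COC(OC)[CH:8]=[O:3].C1C[CH:9]([OH:4])C1`

The two reactions shown share their class: either one, taken from left to right as drawn, is an uncatalysed transfer of two hydrogens from an alcohol to a carbonyl group.

The single change between the two structures is the group on C8: a methoxymethyl group in the methoxymethyl member, a dimethoxymethyl group in the dimethoxymethyl member. The left-hand side of each reaction holds two molecules: an alcohol, whose C8 bears the hydroxyl group O3-H3 and the hydrogen H8, and cyclobutanone, whose ring carbon C9 is double-bonded to O4. The right-hand side holds an aldehyde, with C8 double-bonded to O3, and cyclobutanol, whose C9 bears the former H8 and the hydroxyl group O4-H3. In both members, H8-C9 and H3-O4 form, while H8-C8 and O3-H3 break; C8-O3 rises to a double bond and C9-O4 drops to a single bond. The changed group stands directly on C8 on both sides, in the alcohol and in the aldehyde, and so on an atom whose bonds change. Its carbon next to C8 carries one methoxy group in the methoxymethyl member and two in the dimethoxymethyl member. On each side, C9 and O4 belong to the other molecule.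

The reaction energies compared are electronic ones, from the single level B3LYP-D3(BJ)/def2-SVP; either member's reaction energy is a difference between the separate, relaxed molecules of the two sides: right-hand side less left-hand side; a difference of 1.0 kcal/mol or less is too close to call; above that, the lower reaction energy is the more negative or less positive one; in the solvent model no structure is relaxed again: reactants and products stand as optimised in the gas phase. In the gas phase, 8.9 kcal/mol is computed as the reaction energy of the methoxymethyl member, 10.2 kcal/mol as that of the dimethoxymethyl member; the difference comes to 1.3 kcal/mol, and the lower value belongs to the methoxymethyl member. In a conductor-like polarizable continuum model of acetonitrile the reaction energy of the methoxymethyl member is 7.7 kcal/mol and that of the dimethoxymethyl member 10.4 kcal/mol; the two differ by 2.7 kcal/mol, with the methoxymethyl member the lower. The difference, the dimethoxymethyl member's reaction energy less the methoxymethyl member's, is what a formal exchange would cost or give: the dimethoxymethyl member's reaction forwards together with the methoxymethyl member's backwards. The shifts from the gas phase to the conductor-like model of acetonitrile are -1.2 kcal/mol (the methoxymethyl member) and +0.2 kcal/mol (the dimethoxymethyl member); the difference between the two changes by 1.4 kcal/mol, from +1.3 kcal/mol to +2.7 kcal/mol. The count for this class covers 242 pairs built from 215 reactions: signs aside, the median is 0.8 kcal/mol for a reaction energy's shift and 0.5 kcal/mol for a difference's change, and 1.1 kcal/mol bounds the change in eight pairs out of ten; of 153 pairs with a lower member in the gas phase, that member is still the lower in the conductor-like model of acetonitrile in 143, the other one in none, and the call is too close in 10; this pair was itself counted. In the case of one more pair from this class, estimate the difference in the conductor-like model of acetonitrile by the one in the gas phase; eight times out of ten the two lie within 1.1 kcal/mol; the ranking is kept in 143 of 153 ranked pairs; for a single reaction energy the median shift is 0.8 kcal/mol, above the difference's 0.5 kcal/mol yet under two times that; agreement between the two settings is counted; the accuracy of the continuum model is a separate matter. In this pair the difference changes by 1.4 kcal/mol, outside the rule's 1.1 kcal/mol; the ranking is the same both times: the methoxymethyl member lies lower in the gas phase and in the conductor-like model of acetonitrile.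

How often such an estimate holds was counted on some computed cases of the class; for further cases it may hold less often.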